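`CN(C)C(=O)[CH:1]=[N+:7]=[N-:9].CC[C:8]#[CH:2]`

C1 carries a dimethylamide group through its carbonyl carbon, holds one hydrogen, and is bonded to N7, the middle nitrogen of the diazo unit, with N9 at the end. On the other molecule, C8 carries an ethyl group and C2, the terminal carbon, carries one hydrogen. Drawn in full, the step is `CN(C)C(=O)[CH:1]=[N+:7]=[N-:9].CC[C:8]#[CH:2]>>CC[C:8]1=[CH:2][C@H:1](C(=O)N(C)C)[N:7]=[N:9]1`.

As drawn, from left to right, this step is a 1,3-dipolar cycloaddition of a diazo compound to an alkyne.

Two bonds form: C1-C2 and N9-C8. C1-N7 drops to a single bond, and C2-C8, drawn triple on the left, is drawn double on the right. In the product, N9 is bonded to C8, the carbon with the ethyl group, and C2 is bonded to C1, the carbon with the dimethylamide group.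

The saddle point and the minima on both sides were optimised at B3LYP-D3(BJ)/def2-SVP; the five other levels are single points on those structures. At the saddle point the reacting atoms form a ring of five atoms, and the arrangement is s-trans: the oxygen of the carbonyl group on C1 lies on the side of its bond to C1 away from the double bond C1-N7.

Open questions for later me: how high is this saddle point above the two separated molecules at each level? What does the reaction energy come to at each? And how far does each single-point barrier stand from the barrier at the geometry's own level?

Unless something else is named, an energy here is an electronic energy at B3LYP-D3(BJ)/def2-SVP in the gas phase and a barrier is counted from the separated molecules. Where the geometry was found, the calculation has a 16.2 kcal/mol barrier in electronic energy above the separated molecules at B3LYP-D3(BJ)/def2-SVP in the gas phase. The first single point gives an 18.2 kcal/mol barrier in electronic energy above the separated molecules at M06-2X/6-31G(d)//B3LYP-D3(BJ)/def2-SVP in the gas phase. Same functional, other basis set: here the saddle point sits at a 22.6 kcal/mol barrier in electronic energy above the separated molecules at M06-2X/def2-TZVP//B3LYP-D3(BJ)/def2-SVP in the gas phase. Now a second functional, with its two basis sets in turn, starting from a 19.8 kcal/mol barrier in electronic energy above the separated molecules at ωB97X-D/def2-SVP//B3LYP-D3(BJ)/def2-SVP in the gas phase. Its partner comes out at a 22.8 kcal/mol barrier in electronic energy above the separated molecules at ωB97X-D/def2-TZVP//B3LYP-D3(BJ)/def2-SVP in the gas phase. The remaining functional has one entry, a 21.0 kcal/mol barrier in electronic energy above the separated molecules at ωB97M-V/def2-TZVP//B3LYP-D3(BJ)/def2-SVP in the gas phase.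

Now the reaction energies, in the same order. The optimised minima start the list with a reaction energy that comes to -49.9 kcal/mol in electronic energy between the separate, relaxed molecules of the two sides at B3LYP-D3(BJ)/def2-SVP in the gas phase. The first single point has a reaction energy that comes to -54.5 kcal/mol in electronic energy between the separate, relaxed molecules of the two sides at M06-2X/6-31G(d)//B3LYP-D3(BJ)/def2-SVP in the gas phase. Its partner basis set gives a reaction energy that comes to -45.9 kcal/mol in electronic energy between the separate, relaxed molecules of the two sides at M06-2X/def2-TZVP//B3LYP-D3(BJ)/def2-SVP in the gas phase. The second functional opens with a reaction energy that comes to -55.5 kcal/mol in electronic energy between the separate, relaxed molecules of the two sides at ωB97X-D/def2-SVP//B3LYP-D3(BJ)/def2-SVP in the gas phase. Its partner basis set gives a reaction energy that comes to -49.6 kcal/mol in electronic energy between the separate, relaxed molecules of the two sides at ωB97X-D/def2-TZVP//B3LYP-D3(BJ)/def2-SVP in the gas phase. The list closes with a reaction energy that comes to -50.9 kcal/mol in electronic energy between the separate, relaxed molecules of the two sides at ωB97M-V/def2-TZVP//B3LYP-D3(BJ)/def2-SVP in the gas phase.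

Back to the barriers, each single point now taken against the geometry's own level. Set against B3LYP-D3(BJ)/def2-SVP, M06-2X/6-31G(d)//B3LYP-D3(BJ)/def2-SVP raises the barrier, counted from the separated molecules, by 2.0 kcal/mol; both barriers are in electronic energy in the gas phase. With the other basis set, set against B3LYP-D3(BJ)/def2-SVP, M06-2X/def2-TZVP//B3LYP-D3(BJ)/def2-SVP raises the barrier, counted from the separated molecules, by 6.4 kcal/mol; both barriers are in electronic energy in the gas phase. On to the second functional: set against B3LYP-D3(BJ)/def2-SVP, ωB97X-D/def2-SVP//B3LYP-D3(BJ)/def2-SVP raises the barrier, counted from the separated molecules, by 3.6 kcal/mol; both barriers are in electronic energy in the gas phase. With its partner basis set, set against B3LYP-D3(BJ)/def2-SVP, ωB97X-D/def2-TZVP//B3LYP-D3(BJ)/def2-SVP raises the barrier, counted from the separated molecules, by 6.6 kcal/mol; both barriers are in electronic energy in the gas phase. And for the remaining level, set against B3LYP-D3(BJ)/def2-SVP, ωB97M-V/def2-TZVP//B3LYP-D3(BJ)/def2-SVP raises the barrier, counted from the separated molecules, by 4.8 kcal/mol; both barriers are in electronic energy in the gas phase.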